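`C[CH2:6]C.[H]/[N:3]=[CH:5]/[N:9]=[C:10]=C`

C6-H6 breaks in the opening step, and that is where I put my finger. The bond sits in propane, `CCC`, which I write with labels as `C[CH2:6][CH3:7]`. C6 is the middle carbon. It holds two carbon neighbours and two hydrogens. H6 is one of these hydrogens.

The partner is `[H]/N=C/N=C=C`, with labels `[H]/[N:3]=[CH:5]/[N:9]=[C:10]=C`. I read its chain atom by atom. N3 bears one hydrogen and is double-bonded to C5. C5 is single-bonded to N9. N9 is double-bonded to C10. C10 is double-bonded to a terminal methylene carbon. Two cumulated double bonds meet at C10.

What does propane bring? A carbon and a hydrogen. What does the chain bring? Two ends, N3 and C10. I count the atoms that lie between these ends: N3, C5, N9, C10. I add C6 and H6. That makes six. I commit: in step 1 C6-C10 and N3-H6 form and C6-H6 breaks. At the saddle point the reacting atoms form a ring of six atoms.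

The inner bonds of the chain have to answer, and the drawings show how. N3-C5 drops to a single bond. C5-N9 rises to a double bond. C10-N9 drops to a single bond.

How far has each bond come at the saddle point? I fix my terms: the charges are IAO charges and the bond orders are of Wiberg's kind, in the IAO basis, at B3LYP-D3(BJ)/def2-SVP on the data set's geometries. The optimised structure has 2.20 Å for C6-C10 and 1.35 Å for N3-H6 and 1.36 Å for C6-H6 at the saddle point of step 1. For the three bonds that form or break, the calculation finds a C6-C10 bond order of 0.36, an N3-H6 bond order of 0.42 and a C6-H6 bond order of 0.42. Around the rest of the ring I note an N3-C5 bond order of 1.55, a C5-N9 bond order of 1.34 and a C10-N9 bond order of 1.52.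

Now the product, `C=C(/N=C\N)C(C)C`, with labels `C=[C:10](/[N:9]=[CH:5]\[NH2:3])[CH:6](C)[CH3:7]`. I check it against my reading. It is one molecule where two stood. C10 holds an isopropyl group, attached at C6. C10 keeps its double bond to the methylene carbon. N3 is an amino nitrogen with two hydrogens, the former H6 among them. The double bond of the chain lies between C5 and N9. Good. I move on.

Labels run through the whole chain; which of several like atoms carries a label into the next step is our convention and no finding.

What can this molecule do next? I look at the isopropyl group. C6 holds two methyl groups. C7 is the carbon of one of them, and H7 is one of its hydrogens. I count a loop: H7, C7, C6, C10, N9, C5. Six atoms. I commit: in step 2 C5-H7 forms and C7-H7 and C6-C10 break. Here too the reacting atoms form a ring of six atoms at the saddle point.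

The drawings tell me the rest. C6-C7 rises to a double bond. C10-N9 rises to a double bond. C5-N9 drops to a single bond.

How far has each bond come in this picture? The computed geometry shows 1.29 Å for C5-H7 and 1.44 Å for C7-H7 and 2.19 Å for C6-C10 at the saddle point of step 2. The bonds that form or break come with a C5-H7 bond order of 0.52, a C7-H7 bond order of 0.39 and a C6-C10 bond order of 0.38. The three others in the ring come with a C6-C7 bond order of 1.46, a C10-N9 bond order of 1.67 and a C5-N9 bond order of 1.22.

Two products. One is propene, `C=CC`, with labels `C[CH:6]=[CH2:7]`. C7 is its methylene end, and C6 holds one hydrogen and one methyl group. The second product is `C=C=NCN`, with labels `C=[C:10]=[N:9][CH2:5][NH2:3]`. C5 is a saturated carbon with two hydrogens, the former H7 among them. It stands between the amino nitrogen N3 and N9. Two cumulated double bonds meet at C10.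

From the first structure to the last, by the labels: N3-H6 and C5-H7 are there at the end and were not at the start; C6-H6 and C7-H7 were there at the start and are not at the end; C6-C10 forms and breaks again on the way.

The chemistry is drawn. What does each saddle point cost? How high does each one stand?

All energies here are electronic energies, without zero-point or thermal corrections, at B3LYP-D3/TZVP in the gas phase; a barrier counts from the side before its step, each molecule optimised on its own. The RGD1 data set reports no path followed from any of these saddle points at a DFT level: it tied each to its reaction by a trained classifier; the energies, at B3LYP-D3/TZVP, are the set's; the bond orders and charges, at B3LYP-D3(BJ)/def2-SVP on its geometries, are ours.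

Each step is an entry of its own in the data set; we have joined them: one entry's product is the next entry's reactant, and its energies in the two entries agree within 0.05 kcal/mol. Whether a molecule would take this road, the numbers do not say. The profile in kcal/mol, heights counted from the starting molecules: step 1, a barrier of 39.7 to a saddle point at 39.7, product at -32.4; step 2, a barrier of 71.4 to a saddle point at 39.0, products at 9.7.

How is a height in that profile made? I take one step as my example: the product of step 1 lies 32.4 kcal/mol below the starting molecules; step 2's barrier is 71.4 kcal/mol; so its saddle point lies 39.0 kcal/mol above the starting molecules. Where is the top of this road? In the calculation, the highest point of this chain is the saddle point of step 1, 39.7 kcal/mol above the starting molecules. And which rise is the largest? I write it down: the largest rise from a point of this chain to a later saddle point is 71.4 kcal/mol, from the product of step 1 to the saddle point of step 2. Where do the two products stand? By the computed energies, this chain ends 9.7 kcal/mol above the starting molecules. One question is left, on the two barriers. Step 2 has the largest barrier, 71.4 kcal/mol, which is also the largest rise to any later saddle point: judged by electronic energy, it is the slowest step of this chain. The slowest step of this chain is not its highest point: step 2 has the largest barrier, and the highest point is the saddle point of step 1.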